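When someone quotes "the barrier" of this step, which number do they mean?

Let us begin with the drawing: `[NH:4]=[NH:7].COc1ccc(/[N:3]=[CH:6]/C)cc1>>COc1ccc([NH:3][CH2:6]C)cc1.[N:4]#[N:7]`. On the left, N4 and N7 are joined by a double bond, and each carries one hydrogen: H4 sits on N4, H7 on N7. In the second molecule, C6 bears a methyl group and one hydrogen and is double-bonded to N3, and N3 bears a benzene ring with a methoxy group in the para position.

As drawn, from left to right, this step is a transfer of two hydrogens from cis-diimide to an imine.

Read across the arrow and the changes can be named. H4-N4 breaks and H4-C6 forms; N7-H7 breaks and H7-N3 forms. C6-N3 drops to a single bond, and N4-N7 ends as the triple bond of `N#N`.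

One saddle point lies between those two ends, and it is the object of your question. How high does it stand? In which kind of energy is that height given? From which zero is it counted? Each answer needs a choice, so let us fix one set of choices and then change them one at a time.

Here is the starting convention: energies are given in electronic energy at ωB97M-V/def2-TZVP//B3LYP-D3(BJ)/def2-SVP in the gas phase, unless something else is named, and a barrier is counted from the separated molecules. On that footing the step has a 4.1 kcal/mol barrier in electronic energy above the separated molecules at ωB97M-V/def2-TZVP//B3LYP-D3(BJ)/def2-SVP in the gas phase.

Now change the kind of energy, one term at a time, and keep the separated molecules as the zero. With the zero-point term included, the step has a 3.2 kcal/mol barrier in electronic energy with zero-point energy above the separated molecules at ωB97M-V/def2-TZVP//B3LYP-D3(BJ)/def2-SVP in the gas phase. Enthalpy is the next kind, and here the step shows a 2.1 kcal/mol barrier in enthalpy above the separated molecules at ωB97M-V/def2-TZVP//B3LYP-D3(BJ)/def2-SVP in the gas phase.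

The kind that comes next is the one that enters the rate of a step: the difference in thermodynamic potential between the saddle point and the starting state at a given temperature and pressure.

With the harmonic treatment, the step carries a 14.0 kcal/mol barrier in free energy (harmonic, 1 atm) above the separated molecules at ωB97M-V/def2-TZVP//B3LYP-D3(BJ)/def2-SVP in the gas phase. The treatment of low modes is the next choice, and Grimme's treatment carries a 14.6 kcal/mol barrier in free energy (low modes after Grimme, 1 atm) above the separated molecules at ωB97M-V/def2-TZVP//B3LYP-D3(BJ)/def2-SVP in the gas phase. The standard state is the remaining choice: the harmonic treatment now carries a 12.1 kcal/mol barrier in free energy (harmonic, 1 M) above the separated molecules at ωB97M-V/def2-TZVP//B3LYP-D3(BJ)/def2-SVP in the gas phase, and Grimme's carries a 12.7 kcal/mol barrier in free energy (low modes after Grimme, 1 M) above the separated molecules at ωB97M-V/def2-TZVP//B3LYP-D3(BJ)/def2-SVP in the gas phase.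

Now the other question: from where is the barrier counted? Up to here every value started from the separated molecules. The two partners can also meet in a complex, and that complex is the minimum at the reactant end of the path. Counted from that complex, the step has a 10.1 kcal/mol barrier in electronic energy above the complex of the two partners at ωB97M-V/def2-TZVP//B3LYP-D3(BJ)/def2-SVP in the gas phase. With low modes after Grimme, the same zero gives a 9.1 kcal/mol barrier in free energy (low modes after Grimme, 1 atm) above the complex of the two partners at ωB97M-V/def2-TZVP//B3LYP-D3(BJ)/def2-SVP in the gas phase.

Counted from the complex of the two partners the barrier in electronic energy at B3LYP-D3(BJ)/def2-SVP in the gas phase is 9.6 kcal/mol higher than counted from the separated molecules. Keep basis-set superposition in mind: with a double-zeta basis, partners that sit close use each other's basis functions, so the complex and the saddle point both come out a few kcal/mol too low relative to the separated molecules.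

Where does the step lead? The step has a reaction energy in electronic energy between the minima at the two ends of the path at ωB97M-V/def2-TZVP//B3LYP-D3(BJ)/def2-SVP in the gas phase that comes to -70.3 kcal/mol. The path shows a reaction energy in electronic energy between the minima at the two ends of the path at B3LYP-D3(BJ)/def2-SVP in the gas phase that comes to -65.4 kcal/mol.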